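What becomes of the bonds of this step as drawn, and how does the step stand within its class? In `COC(=O)[C:9]1=[C:2](c2cccc(C#N)c2)[N:3](C)[C:8](=[O:6])[C:1]1=[O:7]>>COC(=O)[C:9](/[C:2](c1cccc(C#N)c1)=[N:3]/C)=[C:1]=[O:7].[C-:8]#[O+:6]`, a methyl group sits on N3, a phenyl ring carrying a cyano group at its meta position sits on C2, and a methyl ester group sits on C9. As drawn, from left to right, this step is a loss of carbon monoxide from a pyrrole-2,3-dione to an imidoylketene.

The reactant `COC(=O)[C:9]1=[C:2](c2cccc(C#N)c2)[N:3](C)[C:8](=[O:6])[C:1]1=[O:7]` is built on a five-membered ring of C9, C2, N3, C8 and C1. The ring holds one carbon-carbon double bond, C9-C2, and two neighbouring carbonyl groups: O6 is double-bonded to C8, and O7 is double-bonded to C1. C8 is the amide carbonyl carbon, joined to N3 and to C1, while C1 is the ketone carbon, joined to C8 and to C9.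

The product side holds two molecules, the open-chain imidoylketene `C/[N:3]=[C:2](/[C:9](=[C:1]=[O:7])C(=O)OC)c1cccc(C#N)c1` and carbon monoxide `[C-:8]#[O+:6]`. Two bonds break, N3-C8 and C8-C1, and both of them belong to C8. C8 ends bonded to O6 alone, and C8-O6 rises to a triple bond, drawn with a negative formal charge on C8 and a positive one on O6. No bond forms between two atoms that are unbonded in the reactant. In the open chain, N3-C2 rises to a double bond, which makes C2 an imine carbon. C9-C2 drops to a single bond. C1-C9 rises to a double bond, and C1 is drawn as the ketene carbon, with double bonds to both C9 and O7.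

The geometries come from B3LYP-D3(BJ)/def2-SVP and stay the same at both levels; reaction energies are differences between the separate, relaxed molecules of the two sides; the comparison is of electronic energies in the gas phase. For this step the calculation gives a reaction energy of 38.9 kcal/mol at B3LYP-D3(BJ)/def2-SVP and of 29.7 kcal/mol at B3LYP-D3(BJ)/def2-TZVP; that is a shift of -9.2 kcal/mol. For this class (226 counted steps), the median shift is -9.1 kcal/mol, with eight of ten between -9.6 kcal/mol and -8.5 kcal/mol; this step is among those counted and lies inside that span. With a further step of this class in hand, take 9.1 kcal/mol off the value at B3LYP-D3(BJ)/def2-SVP, and the result estimates its reaction energy at B3LYP-D3(BJ)/def2-TZVP; the margin is 0.6 kcal/mol (how far the span above reaches from its median); the margin is on the shift between the two levels alone, not on how accurate either level is. This step by the rule: 38.9 kcal/mol less 9.1 kcal/mol comes to 29.8 kcal/mol; the value computed at B3LYP-D3(BJ)/def2-TZVP is 29.7 kcal/mol; 0.1 kcal/mol apart, inside the margin.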